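`[H]/N=[N:8]/[CH3:2].[H]/N=[CH:6]\C`

Bonds to keep an eye on, by label: C2-H6, N8-C6, C6-H6 and C2-N8, all in `[H]/N=[N:8]/[CH3:2].[H]/N=[CH:6]\C>>[CH4:2].[H]/N=[N:8]\[C:6](C)=N\[H]`. A carbon-hydrogen bond forms, a carbon-nitrogen bond forms, a carbon-hydrogen bond breaks and a carbon-nitrogen bond breaks: this pattern the step shares with the other members of its class, steps that start from two molecules, all from a public data set, all recomputed alike. Membership goes by the changing bonds and by which of them share an atom, not by what else the molecules bear; the largest member has 9 non-hydrogen atoms. One molecule, `[H]/N=[N:8]/[CH3:2]`, is methyldiazene: two nitrogens joined by a double bond, with N8 carrying the methyl carbon C2 and the other nitrogen carrying a hydrogen. C2 has three hydrogens and N8 as its neighbours. The other molecule, `[H]/N=[CH:6]\C`, is an imine: C6 is double-bonded to a nitrogen that bears a hydrogen, and C6 also carries a methyl group and the hydrogen H6. Two exchanges make up the step. H6 passes from C6 to C2, as C6-H6 breaks and C2-H6 forms. N8 passes from C2 to C6, as C2-N8 breaks and N8-C6 forms. At the saddle point C2, H6, C6 and N8 form a ring of four atoms. Out come methane, `[CH4:2]`, with H6 as the fourth hydrogen on C2, and `[H]/N=[N:8]\[C:6](C)=N\[H]`, in which N8 now bears C6 in place of C2 and C6 bears N8 in place of H6. Geometries from B3LYP-D3(BJ)/def2-SVP; on them electronic energies in the gas phase, barriers from the separated molecules. 85.6 kcal/mol at M06-2X/def2-TZVP, 86.1 kcal/mol at ωB97M-V/def2-TZVP: this step's barrier moves by +0.5 kcal/mol between the two. Over 60 steps of the class, computed alike, that change has a median of +1.0 kcal/mol; its middle eight tenths run from -0.5 kcal/mol to +1.5 kcal/mol: this step lies inside that span. The class moves by +1.0 kcal/mol in the median, by less than its allowance; on a single step the median may help or not; for a next step of this class computed alike, add the class's median to its barrier at M06-2X/def2-TZVP and allow 1.5 kcal/mol either way for the barrier at ωB97M-V/def2-TZVP: it held in eight of ten or more of these steps. With nothing added this step's barriers at M06-2X/def2-TZVP and at ωB97M-V/def2-TZVP lie 0.5 kcal/mol apart; the sum with the median, 86.6 kcal/mol, is 0.5 kcal/mol off, within the allowance. This step belongs to the 60 steps counted.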